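How high is the barrier of this step, and on what does that number depend?

In `C[c:1]1[cH:2][cH:6]c(=O)o[cH:8]1` the methyl group sits on C1, C6 stands next to the ring carbonyl carbon, and C8 is bonded to the ring oxygen and to C1. In `c1coc([C:3]#[CH:7])c1` the furyl group sits on C3, and C7 carries a hydrogen. The step as drawn is `C[c:1]1[cH:2][cH:6]c(=O)o[cH:8]1.c1coc([C:3]#[CH:7])c1>>C[C:1]1=[CH:2][C@@H:6]2C(=O)O[C@H:8]1[C:3](c1ccco1)=[CH:7]2`. Two new bonds form, C6-C7 and C8-C3. C6-C2 and C1-C8 drop to single bonds, C3-C7 drops from a triple to a double bond, and C2-C1 rises to a double bond.

As drawn, from left to right, this step is a Diels-Alder reaction of a 2-pyrone with an alkyne.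

The forecaster reasoned that the planar ring would have to give up its conjugation with the ester group. The methyl group should add only a little electron density. The furyl group should leave the alkyne neither strongly activated nor very electron-poor. The forecaster judged that the electronic match would be only moderate. It expected a fairly synchronous, late transition state with a real cost in distortion. The barrier was expected to stand above that of a plain diene plus alkyne. The forecaster expected the step to run downhill. It expected the lost delocalization of the ring and the cost of the bridged bicycle to eat into that release.

Energies are given in electronic energy at ωB97M-V/def2-TZVP//B3LYP-D3(BJ)/def2-SVP in the gas phase, unless something else is named, and a barrier is counted from the separated molecules. The calculation gives a barrier of 21.0 kcal/mol in electronic energy above the separated molecules at ωB97M-V/def2-TZVP//B3LYP-D3(BJ)/def2-SVP in the gas phase. For the height of the saddle point, the blind forecast of 27.0 kcal/mol for the barrier in electronic energy above the separated molecules at ωB97M-V/def2-TZVP//B3LYP-D3(BJ)/def2-SVP in the gas phase lies 6.0 kcal/mol over the calculated value.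

Now the kind of energy. Zero-point energy brings a barrier of 21.7 kcal/mol in electronic energy with zero-point energy above the separated molecules at ωB97M-V/def2-TZVP//B3LYP-D3(BJ)/def2-SVP in the gas phase. With enthalpy the step has a barrier of 21.3 kcal/mol in enthalpy above the separated molecules at ωB97M-V/def2-TZVP//B3LYP-D3(BJ)/def2-SVP in the gas phase. The harmonic treatment of free energy yields a barrier of 34.3 kcal/mol in free energy (harmonic, 1 atm) above the separated molecules at ωB97M-V/def2-TZVP//B3LYP-D3(BJ)/def2-SVP in the gas phase. Treating the low modes after Grimme leads to a barrier of 35.3 kcal/mol in free energy (low modes after Grimme, 1 atm) above the separated molecules at ωB97M-V/def2-TZVP//B3LYP-D3(BJ)/def2-SVP in the gas phase.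

The standard state of a free energy for dissolved molecules is a molar concentration of each species, in place of a fixed gas pressure. On that footing the harmonic figure is a barrier of 32.4 kcal/mol in free energy (harmonic, 1 M) above the separated molecules at ωB97M-V/def2-TZVP//B3LYP-D3(BJ)/def2-SVP in the gas phase. The low-mode treatment arrives at a barrier of 33.4 kcal/mol in free energy (low modes after Grimme, 1 M) above the separated molecules at ωB97M-V/def2-TZVP//B3LYP-D3(BJ)/def2-SVP in the gas phase.

The starting point of the count is the last choice. The two partners can also be taken as a complex, and the same saddle point then stands at a barrier of 27.4 kcal/mol in electronic energy above the complex of the two partners at ωB97M-V/def2-TZVP//B3LYP-D3(BJ)/def2-SVP in the gas phase. Its free-energy counterpart is a barrier of 28.6 kcal/mol in free energy (low modes after Grimme, 1 M) above the complex of the two partners at ωB97M-V/def2-TZVP//B3LYP-D3(BJ)/def2-SVP in the gas phase. Counted from the complex of the two partners the barrier in electronic energy at B3LYP-D3(BJ)/def2-SVP in the gas phase is 7.8 kcal/mol higher than counted from the separated molecules. Keep basis-set superposition in mind: with a double-zeta basis, partners that sit close use each other's basis functions, so the complex and the saddle point both come out a few kcal/mol too low relative to the separated molecules.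

The step leads to the bicyclic product `CC1=C[C@H]2C=C(c3ccco3)[C@@H]1OC2=O`. The separated molecules show a -43.9 kcal/mol reaction energy in electronic energy between the separate, relaxed molecules of the two sides at ωB97M-V/def2-TZVP//B3LYP-D3(BJ)/def2-SVP in the gas phase. The path has a -36.5 kcal/mol reaction energy in electronic energy between the minima at the two ends of the path at ωB97M-V/def2-TZVP//B3LYP-D3(BJ)/def2-SVP in the gas phase. The geometry method gives a -33.3 kcal/mol reaction energy in electronic energy between the minima at the two ends of the path at B3LYP-D3(BJ)/def2-SVP in the gas phase. On the reaction energy, the blind forecast of -24.0 kcal/mol for the reaction energy in electronic energy between the separate, relaxed molecules of the two sides at ωB97M-V/def2-TZVP//B3LYP-D3(BJ)/def2-SVP in the gas phase lies 19.9 kcal/mol over the calculated value.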